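Of the bonds between the labelled atoms, which are made and which are broken in `C[N+:9]([C-:3](C1CCCC1)[CH:5]=[CH2:1])=[CH2:8]>>C[N:9]1[C:3](C2CCCC2)=[CH:5][CH2:1][CH2:8]1`?

As drawn, from left to right, this step is a 1,5-electrocyclisation of a C-vinyl azomethine ylide.

The one new bond is C8-C1, and it joins two carbons that are unconnected on the left. None of the drawn links is severed outright: N9-C8 drops to a single bond, and C5-C1 drops to a single bond. C3-C5 rises to a double bond in the same step.

What is the molecule on the left? It is one species, whose reacting atoms stand in an open-chain row of five: C8, N9, C3, C5, C1. The two ends of that row, C8 and C1, are both methylene carbons.

Where do the formal charges stand? On the left, N9 bears the positive charge and C3 the negative one. On the right, N9 and C3 are both uncharged.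

What is the molecule on the right? It is again a single species, now cyclised. Its new ring has five members, one of them nitrogen, and the ring holds one double bond.

What sits at the reacting atoms? C3 bears a cyclopentyl group and N9 bears a methyl group. C5, C1 and C8 carry hydrogen alone.

The class is one in which one molecule becomes another; the two reaction energies told here are taken between the reactant and the product, each at its lowest located minimum, as the product side's energy less the reactant side's; energies, geometries and harmonic frequencies alike come from B3LYP-D3(BJ)/def2-SVP, gas phase; free energies are for ideal gases at 298.15 K, each species at 1 atm.

The electronic reaction energy of this step, -40.9 kcal/mol, becomes -39.7 kcal/mol in free energy: the correction amounts to +1.2 kcal/mol.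

The entropy term alone comes to +0.1 kcal/mol: as many molecules leave as entered, and what changes is mostly vibration; the remaining +1.1 kcal/mol of the correction comes from zero-point energy and thermal enthalpy.

Across all classes, over 14,077 computed steps in which one molecule becomes another (none larger than 26 non-hydrogen atoms), the corrections have their median at 0.0 kcal/mol; -1.7 kcal/mol to +2.8 kcal/mol holds four in five; without a class to go by, the estimate is the electronic reaction energy itself, give or take 2.8 kcal/mol.

Among 124 counted steps of this class the median correction is +2.7 kcal/mol; +2.1 kcal/mol to +3.2 kcal/mol holds four in five; this step's own correction lies under that range.

The reaction energy in free energy of a further step of this class is estimated by its electronic reaction energy plus 2.7 kcal/mol, the margin being 0.6 kcal/mol, that range's farthest reach from its median; what the margin covers is the correction's spread, not the error of a reaction energy.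

On this step the coarser rule adds nothing: -40.9 kcal/mol against -39.7 kcal/mol computed, 1.2 kcal/mol apart, inside the coarser rule's margin of 2.8 kcal/mol.

By the class's rule the estimate is -40.9 kcal/mol plus 2.7 kcal/mol, or -38.2 kcal/mol: a gap of 1.5 kcal/mol to the computed -39.7 kcal/mol, outside that rule's margin of 0.6 kcal/mol; here the coarser rule comes nearer.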